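`Cl[C:5]#[N+:1][O-:4].C[C:9](C)=[CH2:2]`

I start with the ring of reacting atoms at the saddle point. It has five members: C5, N1 and O4 from one molecule, C2 and C9 from the other. I write the step out as `Cl[C:5]#[N+:1][O-:4].C[C:9](C)=[CH2:2]>>C[C:9]1(C)[C:5](Cl)=[N:1][O:4][CH2:2]1`.

The three-atom partner is `Cl[C:5]#[N+:1][O-:4]`. C5 carries the chlorine and is drawn with a triple bond to N1. N1 has the formal positive charge, O4 the formal negative one. The two-atom partner is `C[C:9](C)=[CH2:2]`. C9 holds both methyl groups. C2 is the methylene end.

Now the bonds. C5-C9 forms. O4-C2 forms. That makes two new bonds. C5-N1 drops to a double bond. C9-C2 drops to a single bond. I check this against the product `C[C:9]1(C)[C:5](Cl)=[N:1][O:4][CH2:2]1`. The carbon with the two methyl groups stands next to the carbon with the chlorine, and the methylene carbon is bonded to oxygen. Good. I move on.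

The saddle point and the minima on both sides were optimised at B3LYP-D3(BJ)/def2-SVP. All other levels are single points on those geometries.

What is open? How high is the barrier at the geometry's own level? What does each other level give for it? And how much energy is set free?

I need a convention before any energy: barriers are counted from the separated molecules; unless something else is named they are given in electronic energy, in the gas phase, at B3LYP-D3(BJ)/def2-SVP.

For the climb to the saddle point I find a barrier of 6.4 kcal/mol in electronic energy above the separated molecules at B3LYP-D3(BJ)/def2-SVP in the gas phase. The step as a whole has a reaction energy of -52.2 kcal/mol in electronic energy between the separate, relaxed molecules of the two sides at B3LYP-D3(BJ)/def2-SVP in the gas phase.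

Next, the same name with the other basis set. Here comes a barrier of 9.0 kcal/mol in electronic energy above the separated molecules at B3LYP-D3(BJ)/def2-TZVP//B3LYP-D3(BJ)/def2-SVP in the gas phase. As for the shift, set against B3LYP-D3(BJ)/def2-SVP, B3LYP-D3(BJ)/def2-TZVP//B3LYP-D3(BJ)/def2-SVP raises the barrier, counted from the separated molecules, by 2.6 kcal/mol, both in electronic energy in the gas phase. The product side stands at a reaction energy of -48.3 kcal/mol in electronic energy between the separate, relaxed molecules of the two sides at B3LYP-D3(BJ)/def2-TZVP//B3LYP-D3(BJ)/def2-SVP in the gas phase.

On to the next name. This single point yields a barrier of 10.5 kcal/mol in electronic energy above the separated molecules at M06-2X/6-31G(d)//B3LYP-D3(BJ)/def2-SVP in the gas phase. In the comparison, set against B3LYP-D3(BJ)/def2-SVP, M06-2X/6-31G(d)//B3LYP-D3(BJ)/def2-SVP raises the barrier, counted from the separated molecules, by 4.1 kcal/mol, both in electronic energy in the gas phase. It comes with a reaction energy of -64.0 kcal/mol in electronic energy between the separate, relaxed molecules of the two sides at M06-2X/6-31G(d)//B3LYP-D3(BJ)/def2-SVP in the gas phase.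

The third name comes with two basis sets. I take them one at a time. I note a barrier of 11.0 kcal/mol in electronic energy above the separated molecules at ωB97X-D/def2-SVP//B3LYP-D3(BJ)/def2-SVP in the gas phase. Here, set against B3LYP-D3(BJ)/def2-SVP, ωB97X-D/def2-SVP//B3LYP-D3(BJ)/def2-SVP raises the barrier, counted from the separated molecules, by 4.6 kcal/mol, both in electronic energy in the gas phase. Its partner number is a reaction energy of -58.4 kcal/mol in electronic energy between the separate, relaxed molecules of the two sides at ωB97X-D/def2-SVP//B3LYP-D3(BJ)/def2-SVP in the gas phase.

Then the remaining level, with a barrier of 13.9 kcal/mol in electronic energy above the separated molecules at ωB97X-D/def2-TZVP//B3LYP-D3(BJ)/def2-SVP in the gas phase. For the whole step it has a reaction energy of -54.3 kcal/mol in electronic energy between the separate, relaxed molecules of the two sides at ωB97X-D/def2-TZVP//B3LYP-D3(BJ)/def2-SVP in the gas phase. And the shift: set against B3LYP-D3(BJ)/def2-SVP, ωB97X-D/def2-TZVP//B3LYP-D3(BJ)/def2-SVP raises the barrier, counted from the separated molecules, by 7.6 kcal/mol, both in electronic energy in the gas phase.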